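`CS[C:5](=[S:4])[O:8][C@@H:3](C)[CH2:1]C(C)C>>CS[C:5]([SH:4])=[O:8].CC(C)/[CH:1]=[CH:3]/C`

`CO[CH2:1][C@H:3](C)[O:8][C:5](SC)=[S:4]>>CO/[CH:1]=[CH:3]/C.CS[C:5](=[O:8])[SH:4]`

One class holds both reactions shown: taken from left to right as drawn, either one is a Chugaev elimination.

The isobutyl member and the methoxymethyl member have the same named atoms and change the same bonds. The left-hand side of each holds one molecule: C5 carries a double bond to S4, a single bond to O8 and a methylsulfanyl group, and O8 is joined to C3, a stereocentre bearing a methyl group and C1. The right-hand side of each holds two molecules. One is an alkene, drawn trans, with C1 and C3 as its double-bonded carbons. The other is the same in both reactions, with C5 double-bonded to O8 and single-bonded to S4, and S4 carries the former H1. The H1-S4 bond is new on the right-hand side. The H1-C1 and C3-O8 bonds are gone. C1-C3 rises to a double bond, O8-C5 rises to a double bond, and C5-S4 drops to a single bond. The one changed group sits on C3, and its methylene carbon is C1. The part that differs stands on C1 on both sides: an isopropyl group in the isobutyl member, a methoxy group in the methoxymethyl member. On the right-hand side, that part sits directly on the alkene carbon C1.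

The four numbers rest on the structures optimised in the gas phase; a difference of 1.0 kcal/mol or less is too close to call; above that, the lower reaction energy is the more negative or less positive one; the four reaction energies are electronic energies, computed at B3LYP-D3(BJ)/def2-SVP; a reaction energy is, for both members, the difference between the separate, relaxed molecules of the two sides, left-hand side subtracted from right-hand side.

In the gas phase the reaction energy of the isobutyl member is 16.4 kcal/mol and that of the methoxymethyl member 11.0 kcal/mol; the methoxymethyl member's reaction energy is the lower of the two, by 5.4 kcal/mol.

The isobutyl member's reaction energy in a conductor-like polarizable continuum model of acetonitrile amounts to 15.9 kcal/mol, the methoxymethyl member's to 10.2 kcal/mol: a difference of 5.7 kcal/mol, and the methoxymethyl member lies lower.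

Subtracting the isobutyl member's reaction energy from the methoxymethyl member's gives the energy of a formal exchange: the methoxymethyl member's reaction forwards, the isobutyl member's backwards.

Between the gas phase and the conductor-like model of acetonitrile the shifts in reaction energy are -0.5 kcal/mol for the isobutyl member, -0.8 kcal/mol for the methoxymethyl member: the difference goes from -5.4 kcal/mol to -5.7 kcal/mol, a change of 0.3 kcal/mol.

Within the class (75 counted pairs from 92 reactions), this change of medium shifts a reaction energy by 0.9 kcal/mol and the difference within a pair by 0.5 kcal/mol, median sizes; in eight pairs out of ten the difference changes by at most 1.0 kcal/mol; a lower member is named in the gas phase in 61 pairs; in the conductor-like model of acetonitrile that member stays lower in 57, gives way in none, and the call is too close in 4; that count includes this pair.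

Looking ahead to the next pair of this class, the difference in the gas phase is kept as the estimate in the conductor-like model of acetonitrile, with 1.0 kcal/mol either way covering eight cases out of ten; the lower member stays the lower in 57 of 61 pairs that can be ranked; for a single reaction energy the median shift is 0.9 kcal/mol, above the difference's 0.5 kcal/mol yet under two times that; the counts compare one setting with the other and give no verdict on the continuum model.

This pair: a change of 0.3 kcal/mol in the difference, within the 1.0 kcal/mol that covers eight pairs in ten; the methoxymethyl member stays the lower member, in the gas phase and in the conductor-like model of acetonitrile.

How often such an estimate holds was counted on some computed cases of the class; for further cases it may hold less often.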